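`Fc1ccc([N:7]=[N+:8]=[N-:2])cc1.CS(=O)(=O)[C:1](C)=[CH2:5]`

For one ring closure of four aryl azides with one alkene, how high is the barrier for each aryl group, and which other quantity changes from member to member along with it?

The position that varies is the group on N7, and four groups are tried there: 4-fluorophenyl, 3-cyanophenyl, 3-fluorophenyl and 4-chlorophenyl. Each stands on the azide chain of its own reactant: `[N-]=[N+]=Nc1ccc(F)cc1`, `N#Cc1cccc(N=[N+]=[N-])c1`, `[N-]=[N+]=Nc1cccc(F)c1` and `[N-]=[N+]=Nc1ccc(Cl)cc1`. The partner stays the same: it is `C=C(C)S(C)(=O)=O`, an alkene with a methyl group and a methylsulfonyl group on one carbon and a methylene end at the other. As drawn for the 4-fluorophenyl member, the reaction is `Fc1ccc([N:7]=[N+:8]=[N-:2])cc1.CS(=O)(=O)[C:1](C)=[CH2:5]>>CS(=O)(=O)[C@:1]1(C)[N:2]=[N:8][N:7](c2ccc(F)cc2)[CH2:5]1`.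

All four members share the same bond changes. Two bonds form: N7-C5 joins the aryl-bearing nitrogen to the methylene end, and N2-C1 joins the terminal nitrogen to the carbon bearing the methyl and methylsulfonyl groups. C5-C1 drops to a single bond, and N7-N8 drops to a single bond as well. The drawn product holds a ring of five atoms: C1, N2, N8, N7 and C5. At the transition state the reacting atoms also form a ring of five atoms.

What differs lies outside this ring. The aryl ring is bonded directly to N7, a reacting atom, and the varied substituent stands on that aryl ring. By place, the members fall into two groups. The 4-fluorophenyl and 4-chlorophenyl members carry a halogen para to the carbon bonded to N7, and the 3-fluorophenyl and 3-cyanophenyl members carry their group meta to that carbon. By element, the 4-fluorophenyl and 3-fluorophenyl members share fluorine at different places on the ring. Ring size and the atoms that take up the new bonds are the same in all four. Two things stay open: how high each barrier is, and what changes along with it.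

For the energies that come next, here the level is ωB97M-V/def2-TZVP//B3LYP-D3(BJ)/def2-SVP in the gas phase, energies are told in electronic energy and a barrier is measured from the separated molecules, save where something else is named. Take first two members that differ in both group and place: the barrier in electronic energy above the separated molecules at ωB97M-V/def2-TZVP//B3LYP-D3(BJ)/def2-SVP in the gas phase for the 3-cyanophenyl member, 18.5 kcal/mol, is higher than that for the 4-fluorophenyl member, 16.9 kcal/mol. The remaining two, one meta and one para, come next: the barrier in electronic energy above the separated molecules at ωB97M-V/def2-TZVP//B3LYP-D3(BJ)/def2-SVP in the gas phase for the 3-fluorophenyl member, 18.2 kcal/mol, and that for the 4-chlorophenyl member, 17.4 kcal/mol, are about the same. Over all four, the calculation finds a range of 1.6 kcal/mol between the lowest and the highest value of the barrier in electronic energy above the separated molecules at ωB97M-V/def2-TZVP//B3LYP-D3(BJ)/def2-SVP in the gas phase in the series.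

Now one quantity at a time. Does the reaction energy go along with the barrier? In rising order of the reaction energy in electronic energy between the separate, relaxed molecules of the two sides at ωB97M-V/def2-TZVP//B3LYP-D3(BJ)/def2-SVP in the gas phase: the 3-cyanophenyl member, -32.8 kcal/mol, and the 3-fluorophenyl member, -32.7 kcal/mol, and the 4-chlorophenyl member, -32.5 kcal/mol, and the 4-fluorophenyl member, -32.4 kcal/mol, about the same.

Next comes the path itself: how far have the two new bonds come at the transition state? By bond order is meant the Wiberg bond order in the IAO basis, by charge the IAO charge, at B3LYP-D3(BJ)/def2-SVP. The transition state is early in all four members. Member by member, N7-C5 has made 37% of its change in bond order at the transition state of the 4-fluorophenyl member, and N2-C1 has made 33% of its change in bond order. In turn, N7-C5 has made 36% of its change in bond order at the transition state of the 4-chlorophenyl member, and N2-C1 has made 33% of its change in bond order. Then N7-C5 has made 34% of its change in bond order at the transition state of the 3-fluorophenyl member, and N2-C1 has made 32% of its change in bond order. Then N7-C5 has made 34% of its change in bond order at the transition state of the 3-cyanophenyl member, and N2-C1 has made 32% of its change in bond order. Setting the two new bonds against each other, at the transition state of the 4-fluorophenyl member, N7-C5 and N2-C1 are about equally far along, and N7-C5 and N2-C1 are about equally far along at the transition state of the 4-chlorophenyl member. For the meta members, N7-C5 and N2-C1 are about equally far along at the transition state of the 3-fluorophenyl member, and N7-C5 and N2-C1 are about equally far along at the transition state of the 3-cyanophenyl member.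

A length is the next quantity to ask about: what separates the aryl-bearing nitrogen from the methylene end at each transition state? The optimised structures have an N7-C5 distance of 2.11 Å at the transition state of the 4-fluorophenyl member and an N7-C5 distance of 2.11 Å at the transition state of the 4-chlorophenyl member. Beside these stand an N7-C5 distance of 2.13 Å at the transition state of the 3-fluorophenyl member and an N7-C5 distance of 2.14 Å at the transition state of the 3-cyanophenyl member.

The final quantity is a charge, taken on the atom that carries the aryl ring. The calculation places -0.17 e on N7 at the transition state of the 4-fluorophenyl member and -0.17 e on N7 at the transition state of the 4-chlorophenyl member. Beside these stand -0.15 e on N7 at the transition state of the 3-fluorophenyl member and -0.16 e on N7 at the transition state of the 3-cyanophenyl member.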